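`COC(=O)[N:1]=[N+:4]=[N-:2].c1coc(C[C:7]#[CH:3])n1>>COC(=O)[n:1]1[n:4][n:2][c:7](Cc2ncco2)[cH:3]1`

`COC(=O)[N:1]=[N+:4]=[N-:2].FC(F)(F)OC[C:7]#[CH:3]>>COC(=O)[n:1]1[n:4][n:2][c:7](COC(F)(F)F)[cH:3]1`

The two reactions drawn here belong to one class: read from left to right, each is a 1,3-dipolar cycloaddition of an azide to an alkyne.

The azide is the same in the oxazol-2-yl member and the trifluoromethoxy member: a chain of three nitrogens, N1, N4 and N2, with a methoxycarbonyl group on N1. The alkyne end is the same too. C3 is the terminal carbon and carries a hydrogen, C7 is the inner carbon of the triple bond, and a methylene group hangs on C7.

In the drawing no bond breaks, and every atom of both starting molecules ends up in the product. In both members N1-C3 forms between the nitrogen bearing the ester group and the terminal alkyne carbon, and N2-C7 forms between the far end of the azide and the inner alkyne carbon. C3-C7 is the triple bond of the alkyne and N4-N2 is a bond of the azide chain; in the product both are bonds of the ring.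

The one change lies on the methylene group. In the oxazol-2-yl member it carries an oxazole ring, joined through the carbon between the ring oxygen and the ring nitrogen. In the trifluoromethoxy member it carries an oxygen bearing a trifluoromethyl group. Either way the group stands on the methylene carbon next to C7, and it sits on no atom that gains a bond.

Each product is a triazole, a five-membered ring of three nitrogens and two carbons, with the methoxycarbonyl group on one ring nitrogen and the substituted methylene on a ring carbon.

Two barriers that lie 1.0 kcal/mol or less apart count as too close to call; one set of geometries, from the gas phase, serves both media; for either member a barrier is the height above the separated molecules; the barriers are given in electronic energy, all of them at B3LYP-D3(BJ)/def2-SVP. In the gas phase the calculation gives 13.6 kcal/mol for the oxazol-2-yl member and 12.2 kcal/mol for the trifluoromethoxy member; the gap is 1.4 kcal/mol, and the lower barrier is the trifluoromethoxy member's. In a conductor-like polarizable continuum model of acetonitrile, the oxazol-2-yl member has a barrier of 15.8 kcal/mol and the trifluoromethoxy member one of 14.7 kcal/mol; the trifluoromethoxy member's is the lower by 1.1 kcal/mol. With the change of medium the oxazol-2-yl member's barrier moves by +2.2 kcal/mol and the trifluoromethoxy member's by +2.5 kcal/mol; the gap between the two, counted as the trifluoromethoxy member's barrier less the oxazol-2-yl member's, changes from -1.4 kcal/mol to -1.1 kcal/mol, by 0.3 kcal/mol. Across 420 counted pairs of 327 reactions in this class, the sizes of the moves have these medians: 2.0 kcal/mol for a barrier, 0.3 kcal/mol for a gap; for eight of ten gaps the move is 0.8 kcal/mol or less; of the 226 pairs whose gap is called in the gas phase, the order in the conductor-like model of acetonitrile is the same in 185, the reverse in none and too close to call in 41; the count takes in this pair too. Where a further pair of the class comes in, the gap in the conductor-like model of acetonitrile is estimated as the gap in the gas phase, plus or minus 0.8 kcal/mol in eight cases of ten; the barriers themselves move at least twice as far: 2.0 kcal/mol in the median against 0.3 kcal/mol; the 0.8 kcal/mol comes from the spread of the gaps' moves and says nothing of the error of the continuum model. The gap of this pair moves by 0.3 kcal/mol, which lies within the 0.8 kcal/mol that covers eight cases of ten; and the order stands: the lower barrier is the trifluoromethoxy member's in the gas phase and in the conductor-like model of acetonitrile.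

How often such an estimate holds was counted on some computed cases of the class; for further cases it may hold less often.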